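`C[C:9]1(C)O[CH:2]=[C:1](O)[C:6]1=[O:5]`

Let me name the bonds. C9-C2 forms. C9-C6 breaks. That is the whole of what is made and lost as drawn, and I take the rest from the structures.

The starting molecule is `C[C:9]1(C)O[CH:2]=[C:1](O)[C:6]1=[O:5]`. I read it as a five-membered ring: C9, the ring oxygen, C2, C1, C6. C9 carries two methyl groups. C1 carries a hydroxyl group. C6 carries O5 as a carbonyl oxygen. C1-C2 is drawn double.

The product is `C[C:9]1(C)O[C@@H:2]1[C:1](O)=[C:6]=[O:5]`. Now C9, the ring oxygen and C2 make a three-membered ring. C1 hangs on C2 outside that ring. I commit to this reading: C9 leaves C6 and lands on C2, two atoms along the chain.

What happens to the bonds in between? C1-C2 drops to a single bond. C6-C1 rises to a double bond. C6 keeps its double bond to O5, so C1, C6 and O5 end as a chain of two double bonds in a row.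

At the saddle point four of the five labelled atoms form a ring. One bond that changes only in its computed order, C6-O5, lies outside that ring.

The saddle point and the minima on both sides of it were optimised at B3LYP-D3(BJ)/def2-SVP. Each other level is a single point on those geometries.

Now my questions. How high is the barrier for this shift of C9? How far does the number differ once I go to another level? What does each of the three other levels do to it?

I need a convention before any energy: what follows is electronic energy at B3LYP-D3(BJ)/def2-SVP in the gas phase wherever nothing else is named, with each barrier counted from the minimum at the reactant end of the path.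

Shifts come before absolute values. I take the level nearest in name at the start. The calculation finds that in electronic energy in the gas phase, the change from B3LYP-D3(BJ)/def2-SVP to B3LYP/def2-SVP//B3LYP-D3(BJ)/def2-SVP moves the barrier, counted from the minimum at the reactant end of the path, by 0.4 kcal/mol, which counts as about the same.

Next a different functional with another basis set. Here in electronic energy in the gas phase, the change from B3LYP-D3(BJ)/def2-SVP to M06-2X/def2-TZVP//B3LYP-D3(BJ)/def2-SVP moves the barrier, counted from the minimum at the reactant end of the path, by 0.8 kcal/mol, which counts as about the same.

Then the third one. For it, in electronic energy in the gas phase, the change from B3LYP-D3(BJ)/def2-SVP to ωB97M-V/def2-TZVP//B3LYP-D3(BJ)/def2-SVP moves the barrier, counted from the minimum at the reactant end of the path, by 0.3 kcal/mol, which counts as about the same.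

Now the barriers themselves, in the same order of levels. On the geometries optimised at B3LYP-D3(BJ)/def2-SVP, the saddle point's and those of the minima on both sides, the barrier in electronic energy above the minimum at the reactant end of the path in the gas phase comes to 87.6 kcal/mol at B3LYP-D3(BJ)/def2-SVP, 87.1 kcal/mol at B3LYP/def2-SVP, 86.8 kcal/mol at M06-2X/def2-TZVP and 87.9 kcal/mol at ωB97M-V/def2-TZVP.

The reaction energies get their own turn. How does the product minimum stand against the reactant minimum? The geometry's own level yields a reaction energy in electronic energy between the minima at the two ends of the path at B3LYP-D3(BJ)/def2-SVP in the gas phase that comes to 48.8 kcal/mol.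

Going through the single points, I get a reaction energy in electronic energy between the minima at the two ends of the path at B3LYP/def2-SVP//B3LYP-D3(BJ)/def2-SVP in the gas phase that comes to 47.6 kcal/mol.

The next single point gives a reaction energy in electronic energy between the minima at the two ends of the path at M06-2X/def2-TZVP//B3LYP-D3(BJ)/def2-SVP in the gas phase that comes to 43.1 kcal/mol.

The remaining single point leaves me with a reaction energy in electronic energy between the minima at the two ends of the path at ωB97M-V/def2-TZVP//B3LYP-D3(BJ)/def2-SVP in the gas phase that comes to 44.8 kcal/mol.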